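`c1(ccccc1)CN1CCc2nc(-c3ncccc3)n[c:7](c2C1)[C@@H:8]1[CH2:4][CH2:9][C@H:6]([C:1]([NH2:2])=O)[CH2:3][CH2:5]1`

A carboxamide group, C1 with N2, hangs on C6, and a pyrimidine ring, entered at C7, hangs on C8 of a cyclohexane ring: `c1(ccccc1)CN1CCc2nc(-c3ncccc3)n[c:7](c2C1)[C@@H:8]1[CH2:4][CH2:9][C@H:6]([C:1]([NH2:2])=O)[CH2:3][CH2:5]1`. That pyrimidine also carries a pyridine ring and is fused to a nitrogen ring bearing a benzyl group. The moving part is the cyclohexane ring itself, C6-C9-C4-C8-C5-C3, with C1 and C7 riding on it as its substituents. No bond forms or breaks: this is a cyclohexane ring passing out of its chair. In the chair, C1 on C6 is equatorial and C7 on C8 is axial. Behind both energies and geometries stands a neural network potential, OrbMol v2.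

The forecaster began from the parent ring and reasoned that this molecule ought to need less energy to leave its chair and to end less far above it, because the starting chair was already strained. The large fused pyrimidine group sat axial on C8 and pressed against the axial hydrogens on C3 and C9, on the same face of the ring, and its unequal flanks, a nitrogen against a methylene of the fused ring, kept it from turning fully edge-on without some crowding, although attraction between the aromatic face and the ring hydrogens was taken to pay back part of the cost. As the ring twisted, the forecaster pictured C8 swinging C7 outward into a roomier, nearly isoclinal position that released most of this strain. The carboxamide on C6 was judged small and able to adapt with only minor rotation, and no useful hydrogen bond across the ring was allowed, as C6 and C8 lay too far apart. The benzyl and pyridyl arms were treated as remote spectators. The top of the path, pictured as a half-chair-like form, was thought to capture only part of the relief, which gave a barrier a little under the parent's, while the end form was thought to keep most of the relief and to lie well under the parent's end.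

A chair with an axial group need not be the lower of the ring's two chairs. The two minima are a chair and a boat-like form. The ring's puckering amplitude is 0.54 Å in the chair, 0.57 Å at the top and 0.74 Å in the boat-like form. A turn about C1-C6 comes with the motion. The zero is the starting form, with gas-phase electronic energy, unless said otherwise. The path crosses a saddle point 8.2 kcal/mol above the start in electronic energy and carries a free energy barrier of 8.4 kcal/mol at 298 K (low modes after Grimme). The path started from one initial conformer. The end lies 3.7 kcal/mol above the start in electronic energy. In free energy at 298 K the end lies at 3.5 kcal/mol against the start. The potential approximates ωB97M-V in def2-TZVPD. For the barrier in electronic energy the guess came to 9.3 kcal/mol, 1.1 kcal/mol too high. On the end minus the start in electronic energy the forecaster named 3.2 kcal/mol, which is 0.5 kcal/mol too low. Other ways out of this chair, and the other chair, were not computed.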